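How far does a barrier shift when the group that changes stands on none of the reacting atoms? Start with the structures, and claim nothing yet. The 4-cyanophenyl member runs `C[C:1](C)(c1ccc(C#N)cc1)[C:3](=[O:7])[N-:5][Br:9]>>C[C:1](C)(c1ccc(C#N)cc1)[N:5]=[C:3]=[O:7].[Br-:9]`. Read off the drawing, C1 carries two methyl groups and the ring, C1-C3 breaks, C1-N5 forms and N5-Br9 breaks, all in the same step, and C3-N5 rises to a double bond. The 4-methoxyphenyl member starts from `COc1ccc(C(C)(C)C(=O)[N-]Br)cc1` and undergoes the same bond changes.

What exactly has been changed? A cyano group has been replaced by a methoxy group, on the ring position opposite the bond to C1. C1 gains one bond and loses another, yet the ring lies between that atom and the varied group. So the change stands on no reacting atom and next to none.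

Three things have to be known before anything can be said about this pair. Does the barrier move at all, and by how much? At the transition state, how do the bonds stand against one another in each member? And where does each member end?

The energies need a convention before they mean anything: unless the sentence names something else, read every energy as electronic energy at ωB97M-V/def2-TZVP on geometries from B3LYP-D3(BJ)/ma-def2-SVP (with p functions on hydrogen) in a conductor-like polarizable continuum model of water and every barrier as measured from the reactant at its lowest located minimum; the geometries were optimised in that medium too. On the barrier itself, from the 4-cyanophenyl member to the 4-methoxyphenyl member the barrier in electronic energy above the reactant at its lowest located minimum at ωB97M-V/def2-TZVP//B3LYP-D3(BJ)/ma-def2-SVP (with p functions on hydrogen) in a conductor-like polarizable continuum model of water goes down by 1.6 kcal/mol, from 20.3 kcal/mol to 18.7 kcal/mol.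

A barrier is one number, and it tells nothing about the bonds. The saddle point of each member has to be examined as well. For that, the bond orders are of Wiberg's kind, in the IAO basis and the charges are IAO charges, at B3LYP-D3(BJ)/ma-def2-SVP (with p functions on hydrogen).

The ring hangs on C1, and the new bond at that atom is C1-N5. How does it stand against N5-Br9, the bond that bromide departs from? N5-Br9 is further along than C1-N5 at the transition state of the 4-cyanophenyl member, and N5-Br9 is further along than C1-N5 at the transition state of the 4-methoxyphenyl member. Then comes the other bond at C1, the one that breaks. At the transition state of the 4-methoxyphenyl member, C1-C3 is less advanced than N5-Br9.

A sceptic still wants the finer measures. Do the members part in how far the bonds have come on average, in the charges on the reacting atoms, or in how evenly the bonds change? The two members are about the same in the mean share of their change in bond order that the three forming and breaking bonds have made, the charge on C1, the charge on C3, the charge on N5, the charge on Br9 and the synchronicity, all at the transition state.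

Where does the step end for each member? The reaction energy in electronic energy between the separate, relaxed molecules of the two sides at ωB97M-V/def2-TZVP//B3LYP-D3(BJ)/ma-def2-SVP (with p functions on hydrogen) in a conductor-like polarizable continuum model of water for the 4-cyanophenyl member, -39.9 kcal/mol, and that for the 4-methoxyphenyl member, -40.6 kcal/mol, are about the same.

One doubt remains: how far does the effect on the barrier hang on the method? Now the pair of barriers from the method that supplied the geometries: the barrier in electronic energy above the reactant at its lowest located minimum at B3LYP-D3(BJ)/ma-def2-SVP (with p functions on hydrogen) in a conductor-like polarizable continuum model of water for the 4-cyanophenyl member, 13.9 kcal/mol, is higher than that for the 4-methoxyphenyl member, 11.9 kcal/mol.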